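Start with the drawings. The ketone `C=CC(=O)[CH:3]=[CH2:5]` carries two vinyl arms, and only one of them reacts: C3 is the alkene carbon bonded to the carbonyl carbon, and C5 is the methylene end of that arm. The other arm stays as drawn. The partner is `[CH2:2]=[CH:1][C:9](=[CH2:7])Cl` in the chloro member and `[CH2:2]=[CH:1][C:9](=[CH2:7])F` in the fluoro member. C2 and C7 are its two methylene ends. C2-C5 and C7-C3 form, and a ring of six atoms closes. In the product C1-C9 rises to a double bond, while C2-C1, C9-C7 and C5-C3 each drop to a single bond.

The one change is the halogen on C9. That carbon forms neither new bond, but it stands next to C7, which does.

The forecaster reasoned that chlorine would withdraw electrons through the sigma bonds to a lesser degree than fluorine. It mistakenly thought the diffuse lone pairs of chlorine should mix better with the pi system of the diene, though they in fact overlap with it less well than those of fluorine, the better pi donor. The forecaster expected that mixing to raise the donor level of the diene and improve its match with the acceptor level of the ketone. It also expected extra attraction from the polarizable chlorine at the transition state. The forecaster concluded that the chloro member should have the lower barrier. It guessed a size for the gap as well.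

What follows is electronic energy at ωB97M-V/def2-TZVP on geometries from B3LYP-D3(BJ)/def2-SVP in the gas phase wherever nothing else is named, with each barrier counted from the separated molecules. The blind forecast that the chloro member would have the lower barrier holds: the barrier in electronic energy above the separated molecules at ωB97M-V/def2-TZVP//B3LYP-D3(BJ)/def2-SVP in the gas phase for the chloro member, 15.5 kcal/mol, is lower than that for the fluoro member, 16.7 kcal/mol. As to the size of the gap, the blind forecast of 1.5 kcal/mol for the gap by which the chloro member would lie below the other, both barriers taken in electronic energy above the separated molecules at ωB97M-V/def2-TZVP//B3LYP-D3(BJ)/def2-SVP in the gas phase, came out 0.3 kcal/mol too large, which counts as a hit. The barrier in electronic energy above the separated molecules at ωB97M-V/def2-TZVP//B3LYP-D3(BJ)/def2-SVP in the gas phase of the fluoro member lies 1.2 kcal/mol above that of the chloro member.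

Now to the transition states. The charges are IAO charges and the bond orders are of Wiberg's kind, in the IAO basis, at B3LYP-D3(BJ)/def2-SVP. The transition state is early in both members. Taking the two new bonds within each member, C2-C5 is further along than C7-C3 at the transition state of the chloro member, and C2-C5 is further along than C7-C3 at the transition state of the fluoro member. Across the pair, the two members are about the same in the share of its change in bond order that C2-C5 has made, the share of its change in bond order that C7-C3 has made, the charge on C2, the charge on C5 and the charge on C3, all at the transition state. C7 is the carbon beside the halogen, and there the two members part: the charge on C7 at the transition state of the chloro member, -0.27 e, is more positive than that at the transition state of the fluoro member, -0.31 e.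

At the end of the step, the reaction energy in electronic energy between the separate, relaxed molecules of the two sides at ωB97M-V/def2-TZVP//B3LYP-D3(BJ)/def2-SVP in the gas phase for the chloro member, -48.3 kcal/mol, and that for the fluoro member, -47.4 kcal/mol, are about the same. Last comes a second pair of barriers: the barrier in electronic energy above the separated molecules at B3LYP-D3(BJ)/def2-SVP in the gas phase for the chloro member, 9.0 kcal/mol, is lower than that for the fluoro member, 10.1 kcal/mol.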